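`Cl[C:9]#[N+:7][N-:1]c1ccccc1.COB(OC)[C:5]#[CH:6]`

How do these two molecules join into one ring, and how high is the climb on the way?

Start with the ring of five atoms in which the bonds change: C9, N7, N1, C6 and C5. The reaction as drawn is `Cl[C:9]#[N+:7][N-:1]c1ccccc1.COB(OC)[C:5]#[CH:6]>>COB(OC)[c:5]1[c:9](Cl)[n:7][n:1](-c2ccccc2)[cH:6]1`. As drawn, from left to right, this step is a 1,3-dipolar cycloaddition of a nitrile imine to an alkyne.

Let us read the two partners atom by atom. In `Cl[C:9]#[N+:7][N-:1]c1ccccc1` the chain runs from chlorine to C9, then to N7, then to N1, which carries the phenyl group. C9 and N7 are joined by a triple bond, N7 bears a formal positive charge and N1 a formal negative charge. In `COB(OC)[C:5]#[CH:6]` C5 carries the boron with its two methoxy groups, C6 carries the hydrogen, and a triple bond joins the two carbons. Two bonds form: C9-C5 and N1-C6. Once both exist, the three atoms of the chain and the two carbons of the alkyne close the ring, which in `COB(OC)[c:5]1[c:9](Cl)[n:7][n:1](-c2ccccc2)[cH:6]1` has the phenyl group on N1, chlorine on C9, boron on C5 and hydrogen on C6.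

To follow the path we need two conventions. Unless something else is named, an energy here is an electronic energy at B3LYP-D3(BJ)/def2-SVP in the gas phase, and a barrier is counted from the complex of the two partners. Also, bond orders are Wiberg bond orders in the IAO basis.

Keep your eye on C9 and C5, and on N1 and C6, the two pairs that the new bonds join. 2% of the way along the stretch of the path in which the bonds change the electronic energy at B3LYP-D3(BJ)/def2-SVP in the gas phase lies 5.8 kcal/mol above the complex of the two partners; C9-C5 measures 2.67 Å (bond order 0.06), N1-C6 measures 2.61 Å (0.08).

Where does the transition state lie? The transition state comes at 23% of the stretch of the path in which the bonds change. Reaching that saddle point costs a barrier of 7.6 kcal/mol in electronic energy above the complex of the two partners at B3LYP-D3(BJ)/def2-SVP in the gas phase. Beside it stands a barrier of 9.5 kcal/mol in electronic energy above the complex of the two partners at ωB97M-V/def2-TZVP//B3LYP-D3(BJ)/def2-SVP in the gas phase.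

How far have the two forming bonds come at that point? At the transition state the two forming bonds stand, on average, at 15% of their change in bond order; under 40% counts as early and over 60% as late, so it is early; the per cent of the stretch measures something else, the place on the way. Which of them has come further there? At the transition state, N1-C6 and C9-C5 are about equally far along.

Do C9-C5 and N1-C6 change together along the path, or one after the other? Along the path N1-C6 and C9-C5 change together. In the calculation, along the path the bonds change in one stage. Where along the stretch does each reach the middle of its change? C9-C5 is half changed at 56% of the stretch of the path in which the bonds change, and N1-C6 is half changed at 54% of that stretch.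

Now look once more at C9-C5 and N1-C6. 75% of the way along the stretch of the path in which the bonds change the electronic energy at B3LYP-D3(BJ)/def2-SVP in the gas phase lies 42.7 kcal/mol below the complex of the two partners; C9-C5 measures 1.74 Å (bond order 0.92), N1-C6 measures 1.65 Å (0.95). From the point at 75% of that stretch the energy has 58.7 kcal/mol yet to fall to the minimum at the product end of the path. The step has a reaction energy in electronic energy between the minima at the two ends of the path at B3LYP-D3(BJ)/def2-SVP in the gas phase that comes to -101.4 kcal/mol.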